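Reading the reaction `Fc1cc(F)cc([C:5]#[N+:6][S-:7])c1.CC(C)(C)[C:8]#[CH:1]>>CC(C)(C)[c:8]1[s:7][n:6][c:5](-c2cc(F)cc(F)c2)[cH:1]1` from left to right, the aryl ring with its two fluorine atoms sits on C5, N6 stands between C5 and S7, and S7 carries the formal negative charge. On the alkyne, C8 bears the tert-butyl group and C1 bears one hydrogen. Two bonds form, C5-C1 and S7-C8. The product holds a five-membered ring of one sulfur, one nitrogen and three carbon atoms, with the aryl ring and the tert-butyl group as its substituents.

As drawn, from left to right, this step is a 1,3-dipolar cycloaddition of a nitrile sulfide to an alkyne.

The forecaster reasoned that a nitrile sulfide is an intrinsically reactive, weakly bound dipole. A low barrier should result, paid for by the distortion of the linear dipole and the bending of the alkyne. The forecaster argued that two pi bonds would be traded for two sigma bonds. It reasoned that a high-energy dipole would be consumed and an aromatic ring created. The reaction should therefore run downhill.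

What follows is electronic energy at ωB97M-V/def2-TZVP on geometries from B3LYP-D3(BJ)/def2-SVP in the gas phase wherever nothing else is named, with each barrier counted from the separated molecules. The calculation gives a barrier in electronic energy above the separated molecules at ωB97M-V/def2-TZVP//B3LYP-D3(BJ)/def2-SVP in the gas phase that comes to 10.6 kcal/mol. The blind forecast of 13.0 kcal/mol for the barrier in electronic energy above the separated molecules at ωB97M-V/def2-TZVP//B3LYP-D3(BJ)/def2-SVP in the gas phase was 2.4 kcal/mol too high.

A barrier needs a zero, and the separated molecules are one choice. The complex of the two partners offers a second one. Taken from that complex, the same saddle point has a barrier in electronic energy above the complex of the two partners at ωB97M-V/def2-TZVP//B3LYP-D3(BJ)/def2-SVP in the gas phase that comes to 16.6 kcal/mol. The distance between the two zeros can also be read on the optimised geometries themselves. Counted from the complex of the two partners the barrier in electronic energy at B3LYP-D3(BJ)/def2-SVP in the gas phase is 7.8 kcal/mol higher than counted from the separated molecules. The depth of the complex is no sharp number here: in a double-zeta basis close partners borrow each other's basis functions, and that lowers both the complex and the transition state by a few kcal/mol against the separated molecules.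

The geometries can now stay fixed while the method changes. With the saddle point and the minima on both sides kept as optimised at B3LYP-D3(BJ)/def2-SVP, the barrier in electronic energy above the separated molecules in the gas phase comes to 6.0 kcal/mol at B3LYP-D3(BJ)/def2-SVP, 14.2 kcal/mol at B3LYP/6-31G(d), 5.7 kcal/mol at PBE0-D3(BJ)/def2-SVP, 10.0 kcal/mol at ωB97X-D/def2-SVP and 10.6 kcal/mol at ωB97M-V/def2-TZVP. Taken one at a time, in electronic energy in the gas phase, the change from B3LYP-D3(BJ)/def2-SVP to B3LYP/6-31G(d)//B3LYP-D3(BJ)/def2-SVP raises the barrier, counted from the separated molecules, by 8.2 kcal/mol. Next, in electronic energy in the gas phase, the change from B3LYP-D3(BJ)/def2-SVP to ωB97X-D/def2-SVP//B3LYP-D3(BJ)/def2-SVP raises the barrier, counted from the separated molecules, by 4.0 kcal/mol. Finally among the methods, in electronic energy in the gas phase, the change from B3LYP-D3(BJ)/def2-SVP to PBE0-D3(BJ)/def2-SVP//B3LYP-D3(BJ)/def2-SVP moves the barrier, counted from the separated molecules, by 0.3 kcal/mol, which counts as about the same.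

A surrounding medium comes last. For toluene, going from the gas phase to a conductor-like polarizable continuum model of toluene at B3LYP-D3(BJ)/def2-SVP, in electronic energy, raises the barrier, counted from the separated molecules, by 1.3 kcal/mol, and going from the gas phase to the SMD (solvation model based on density) continuum model of toluene at B3LYP-D3(BJ)/def2-SVP, in electronic energy, raises the barrier, counted from the separated molecules, by 2.5 kcal/mol. For acetonitrile, going from the gas phase to a conductor-like polarizable continuum model of acetonitrile at B3LYP-D3(BJ)/def2-SVP, in electronic energy, raises the barrier, counted from the separated molecules, by 2.5 kcal/mol, and going from the gas phase to the SMD (solvation model based on density) continuum model of acetonitrile at B3LYP-D3(BJ)/def2-SVP, in electronic energy, raises the barrier, counted from the separated molecules, by 3.2 kcal/mol.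

The step leads to a -83.0 kcal/mol reaction energy in electronic energy between the minima at the two ends of the path at ωB97M-V/def2-TZVP//B3LYP-D3(BJ)/def2-SVP in the gas phase. The path also carries a -75.1 kcal/mol reaction energy in electronic energy between the minima at the two ends of the path at B3LYP-D3(BJ)/def2-SVP in the gas phase. The reaction shows a -88.9 kcal/mol reaction energy in electronic energy between the separate, relaxed molecules of the two sides at ωB97M-V/def2-TZVP//B3LYP-D3(BJ)/def2-SVP in the gas phase. On the overall balance, the blind forecast of -70.0 kcal/mol for the reaction energy in electronic energy between the separate, relaxed molecules of the two sides at ωB97M-V/def2-TZVP//B3LYP-D3(BJ)/def2-SVP in the gas phase was 18.9 kcal/mol too high.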